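A: Every bond stays in place across this step, and start and end are one drawing: `[CH2:5]1[CH:6]([CH2:3]N(C(=O)Nc2cc(F)c(F)cc2)[C@@H]2C[C@@H]3[C@@](c4cc(ccc4)C#N)(C3)CC2)[CH2:1][CH2:4][N:7]([CH2:2]1)S(=O)(CC)=O`

B: The ethylsulfonyl group sits on N7, and C6 carries C3, the methylene arm to the urea with its difluorophenyl ring and the bicyclic unit bearing a cyanophenyl group. All of that keeps its connections from start to end.

A: Geometries and energies come from a neural network potential, OrbMol v2. And what moves?

B: The atoms C2-C5-C6-C1-C4-N7 form the ring in motion. The step is a piperidine ring passing out of its chair.

A: How does the arm stand at the outset?

B: In the chair, C3 on C6 is equatorial.

A: And the two ends of the step?

B: The ring starts as a chair and finishes as a twist-boat.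

A: Tell the forecast first.

B: The forecaster began with the heavy arm in its comfortable seat and pictured the ring passing a region where several torsions approached eclipsing. It took a plain carbocycle as the yardstick and then looked for what the sulfonyl group changed. The electron-withdrawing group flattened N7 and eased its torsional demands, and eclipsing around that atom seemed cheaper than around a methylene carbon, with no axial hydrogen on N7 to add transannular strain, so barrier and end energy both looked set to fall. The ethylsulfonyl group was thought to turn only a little, keeping its oxygens staggered against the neighbouring ring hydrogens. The arm was judged to stay pseudo-equatorial in the twist-boat, though its weight might lag during the motion and add a little to the barrier. Contact between the aromatic rings and the sulfonyl group seemed able to shift the end energy only slightly. The forecaster settled on a barrier a little below the carbocycle value and an end energy also under that of the carbocycle.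

A: And the calculation?

B: The scale is gas-phase electronic energy, from the starting form, unless said otherwise. The path passes through a saddle point 9.7 kcal/mol above the start in electronic energy. The path started from one starting conformer. On the barrier in electronic energy the forecaster offered 9.8 kcal/mol, which is 0.1 kcal/mol too high. The calculation also gives a free energy barrier of 9.9 kcal/mol at 298 K (low modes after Grimme).

A: Where does the path end?

B: The second minimum sits 6.3 kcal/mol above the first in electronic energy. In free energy at 298 K the end lies at 6.2 kcal/mol against the start. The profile also holds a barrier of 3.4 kcal/mol in electronic energy for the way back.

A: Does the path go on to the other chair?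

B: The other chair lies beyond this step and was left out.

A: How does the ring's shape change along the way?

B: The ring's puckering amplitude is 0.55 Å in the chair, 0.60 Å at the saddle and 0.77 Å in the twist-boat. The total of the bond angles around N7 goes from about 350° in the chair to 360° in the transition structure and to about 360° in the twist-boat.

A: What stands behind these energies?

B: The potential mimics ωB97M-V in def2-TZVPD.

A: And the forecast of the end?

B: On end minus start in electronic energy the forecaster gave 4.6 kcal/mol, which is 1.7 kcal/mol too low.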